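Let us look at what is drawn on the board: `Cc1c2c(CC=C2)ccc1Cc1c(-c2cc(sc2)CN2CCN(CC2)C)cccc1[C:9]#[CH:4].[N-:1]=[N+:3]=[N:2]Cc1ccc(F)cc1>>C1=CCc2c1c(c(Cc1c(cccc1-[c:9]1[cH:4][n:2]([n:3][n:1]1)Cc1ccc(cc1)F)-c1cc(CN3CCN(CC3)C)sc1)cc2)C`. On the left stands the substrate. Its alkyne is terminal: C4 carries the hydrogen and C9 is bonded to a benzene ring. That benzene ring has a methylene bridge on the carbon next to C9, and the bridge runs to a methylated benzene ring fused to a five-membered ring. The next ring carbon beyond the bridge carries a thiophene, and the thiophene bears a methylene group linked to a piperazine ring with a methyl group on its other nitrogen. Beside the substrate we draw the fluorobenzyl azide. N2 carries the benzylic methylene group, N3 is the central atom of the azide, and N1 is its terminal atom. On the right, C4-N2 and C9-N1 are new bonds, and C4, C9, N1, N2 and N3 make up the new ring, with the fluorobenzyl group on N2.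

As drawn, the step is a cycloaddition of an azide to a terminal alkyne that gives the 1,4-triazole.

Before we write any number, we retell a blind forecast. The forecaster had the drawings, the changing bonds, the method and what was asked, but no number. The forecaster reasoned that neither partner would carry a powerful electron-withdrawing group. The forecaster judged that the aryl ring would offer only modest conjugation to the alkyne. It expected the main cost to be the bending of azide and alkyne out of their linear shapes. It thought that a modest orbital interaction would repay only part of that cost. Dispersion contact between the fluorobenzyl ring and the large ring framework should stabilise the transition state and should lower the electronic barrier somewhat. For the lengths, the forecaster expected the bond at the internal nitrogen end to be the shorter one. C4-N2 should be short because the unhindered terminal carbon could approach closely. C9-N1 should be the longer bond because C9 would be the substituted carbon.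

Now we turn to the calculation, and gas-phase electronic energy is meant, measured from the separated molecules. Both geometries and energies were produced by a neural network potential, OrbMol v2. The potential imitates ωB97M-V/def2-TZVPD. Energies and geometries both carry a correction from a small network trained on like steps at the potential's target DFT level.

How high is the barrier for this pair? The computed step has a 17.4 kcal/mol barrier. The blind forecast of 19.0 kcal/mol for the barrier turned out 1.6 kcal/mol too high. For the overall energy change we write down a -78.5 kcal/mol reaction energy between the separated, relaxed molecules of both sides. A single initial conformer lies behind the barrier.

Next we go to the bonds themselves, with one convention: Wiberg bond orders and charges stem from GFN2-xTB. The forming bonds show a bond order of 0.26 for C4-N2 at the saddle point and a bond order of 0.23 for C9-N1. On the alkyne we note a bond order of 2.55 for C4-C9. On the azide we note a bond order of 1.46 for N2-N3 and a bond order of 2.10 for N3-N1.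

Now the distances. The new ring of the product has C4-N2 of length 1.35 Å at the product end and C9-N1 at 1.36 Å at the path's product end. The saddle point has C4-N2 measuring 2.12 Å. The forecast of 2.07 Å for C4-N2 lay 0.05 Å too short. The partner bond stands at C9-N1 at 2.20 Å at the saddle point. The forecast of 2.24 Å for C9-N1 lay 0.04 Å too long.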